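Which bonds have to be made and which have to be broken in this step, `C[C:6]#[N+:9][CH2-:1].C[C:2]#[C:7]C1CCCC1>>C[C:6]1=[N:9][CH2:1][C:2](C)=[C:7]1C1CCCC1`, and what is each molecule on the two sides?

As drawn, from left to right, this step is a 1,3-dipolar cycloaddition of a nitrile ylide to an alkyne.

Let us go through it atom by atom. Two bonds have to be made, C6-C7 and C1-C2, and each of them joins one reactant to the other. C6 and C1 are the two ends of the nitrile ylide, while C7 and C2 are the two carbons of the triple bond of the alkyne. In the drawing, neither reactant loses an atom, and no bond has to be broken outright; what goes is part of the multiple bonding. C7-C2 is drawn triple on the left and drops to a double bond on the right. The carbon-nitrogen triple bond of the nitrile ylide becomes a carbon-nitrogen double bond. On the left, N9 has a formal positive charge and C1 a formal negative charge, and on the right both atoms are drawn neutral. Now look at what the reacting atoms carry. C1 is a methylene end with two hydrogens, and C6 bears a methyl group. On the alkyne, C2 bears a methyl group and C7 bears a cyclopentyl ring. The right side has one molecule, whose five-membered ring holds one nitrogen atom and two double bonds.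

In this class two molecules become one; each reaction energy is the difference between the separate, relaxed molecules of the two sides: what the product side has, less what the reactant side has; the level is B3LYP-D3(BJ)/def2-SVP in the gas phase, for geometries and harmonic frequencies too. A correction of +5.5 kcal/mol leads from this step's reaction energy of -89.7 kcal/mol in electronic energy to -84.2 kcal/mol with zero-point energy. Joining two molecules into one turns part of their free motion into vibrations; each vibration holds zero-point energy even at absolute zero, and the product side carries more of that energy. For the 22,029 computed steps of whatever class in which two molecules become one, the largest with 28 non-hydrogen atoms, the median of the corrections is +4.5 kcal/mol and four in five fall between +3.4 kcal/mol and +5.6 kcal/mol; for a similar step of a class not counted here: add 4.5 kcal/mol to its electronic reaction energy; margin 1.1 kcal/mol. That count is mostly of cycloadditions, though, and a whole class of any kind can lie outside its margin. Among 296 counted steps of this class the median correction is +5.7 kcal/mol; +5.4 kcal/mol to +6.4 kcal/mol holds four in five; the step told here stands inside that range. Knowing the class sharpens the estimate: add 5.7 kcal/mol to the electronic reaction energy of a further step to reach the one with zero-point energy, margin 0.7 kcal/mol (how far that range reaches from its median); it is the correction's spread that the margin measures: how accurate the reaction energy is at this level is another matter. This step by the coarser rule: -85.2 kcal/mol, against -84.2 kcal/mol from the calculation, a gap of 1.0 kcal/mol, inside that rule's margin of 1.1 kcal/mol. With the class known, -89.7 kcal/mol plus 5.7 kcal/mol comes to -84.0 kcal/mol, which leaves 0.2 kcal/mol to the computed -84.2 kcal/mol, inside the class's margin of 0.7 kcal/mol; of the two the class's rule lands nearer.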